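Start with what stands on the reacting atoms. In `C[CH:6]=[C:2]=O` the methyl group is on C6, and C6 is double-bonded to C2, the ketene carbon that also carries the oxygen. In `CC(C)OC[CH:8]=[O:3]` C8 is the aldehyde carbon, double-bonded to O3 and carrying one hydrogen. Next to it is a methylene group, and that methylene bears the isopropyl ether oxygen. The drawn product, `CC(C)OC[C@@H:8]1[O:3][C:2](=O)[C@@H:6]1C`, is a four-membered lactone. Two new bonds close the ring, C6-C8 and C2-O3. C6-C2 drops to a single bond, and C8-O3 drops to a single bond.

From the structures alone, one would expect O3 to attack the central ketene carbon C2. The forecaster reasoned that with no catalyst or acid present the aldehyde oxygen must do that work unaided, and that this would cost energy at the barrier. The forecaster expected the methyl group on C6 to raise the barrier slightly and to trim the energy released. For the overall energy, the forecaster reasoned that two pi bonds would be traded for two sigma bonds in a four-membered ring. It expected the ring to eat a good part of the gain, but it judged that making an ester linkage from a ketene should keep the step clearly favourable.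

Time to put energies on the step: unless something else is named, an energy here is an electronic energy at ωB97M-V/def2-TZVP on geometries from B3LYP-D3(BJ)/def2-SVP in the gas phase, and a barrier is counted from the separated molecules. The climb to the saddle point comes out as a barrier in electronic energy above the separated molecules at ωB97M-V/def2-TZVP//B3LYP-D3(BJ)/def2-SVP in the gas phase that comes to 22.3 kcal/mol. The blind forecast of 31.0 kcal/mol for the barrier in electronic energy above the separated molecules at ωB97M-V/def2-TZVP//B3LYP-D3(BJ)/def2-SVP in the gas phase came out 8.7 kcal/mol too high. The other end of the step carries a reaction energy in electronic energy between the separate, relaxed molecules of the two sides at ωB97M-V/def2-TZVP//B3LYP-D3(BJ)/def2-SVP in the gas phase that comes to -36.7 kcal/mol. The blind forecast of -28.0 kcal/mol for the reaction energy in electronic energy between the separate, relaxed molecules of the two sides at ωB97M-V/def2-TZVP//B3LYP-D3(BJ)/def2-SVP in the gas phase came out 8.7 kcal/mol too high.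

So far the zero has been the two molecules apart. The count has a second starting point, and that zero brings a barrier in electronic energy above the complex of the two partners at ωB97M-V/def2-TZVP//B3LYP-D3(BJ)/def2-SVP in the gas phase that comes to 27.1 kcal/mol.

The method that produced the geometries has its own gap between those two zeros. Counted from the complex of the two partners the barrier in electronic energy at B3LYP-D3(BJ)/def2-SVP in the gas phase is 6.7 kcal/mol higher than counted from the separated molecules. Keep basis-set superposition in mind: with a double-zeta basis, partners that sit close use each other's basis functions, so the complex and the saddle point both come out a few kcal/mol too low relative to the separated molecules.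

Now keep the zero at the separated molecules and change only the method. On the geometries optimised at B3LYP-D3(BJ)/def2-SVP, the saddle point's and those of the minima on both sides, the barrier in electronic energy above the separated molecules in the gas phase comes to 18.1 kcal/mol at B3LYP-D3(BJ)/def2-SVP, 16.1 kcal/mol at PBE0-D3(BJ)/def2-SVP, 18.1 kcal/mol at PBE0-D3(BJ)/def2-TZVP, 24.1 kcal/mol at ωB97X-D/def2-TZVP and 22.3 kcal/mol at ωB97M-V/def2-TZVP. For the first comparison, in electronic energy in the gas phase, the change from B3LYP-D3(BJ)/def2-SVP to PBE0-D3(BJ)/def2-SVP//B3LYP-D3(BJ)/def2-SVP lowers the barrier, counted from the separated molecules, by 2.1 kcal/mol. For the second, in electronic energy in the gas phase, the change from B3LYP-D3(BJ)/def2-SVP to PBE0-D3(BJ)/def2-TZVP//B3LYP-D3(BJ)/def2-SVP moves the barrier, counted from the separated molecules, by 0.0 kcal/mol, which counts as about the same. For the third, in electronic energy in the gas phase, the change from B3LYP-D3(BJ)/def2-SVP to ωB97X-D/def2-TZVP//B3LYP-D3(BJ)/def2-SVP raises the barrier, counted from the separated molecules, by 6.0 kcal/mol.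

Solvent comes at the end. Going from the gas phase to a conductor-like polarizable continuum model of acetonitrile at B3LYP-D3(BJ)/def2-SVP, in electronic energy, moves the barrier, counted from the separated molecules, by 0.8 kcal/mol, which counts as about the same, and going from the gas phase to the SMD (solvation model based on density) continuum model of acetonitrile at B3LYP-D3(BJ)/def2-SVP, in electronic energy, moves the barrier, counted from the separated molecules, by 0.6 kcal/mol, which counts as about the same. Going from the gas phase to a conductor-like polarizable continuum model of toluene at B3LYP-D3(BJ)/def2-SVP, in electronic energy, moves the barrier, counted from the separated molecules, by 0.5 kcal/mol, which counts as about the same, and going from the gas phase to the SMD (solvation model based on density) continuum model of toluene at B3LYP-D3(BJ)/def2-SVP, in electronic energy, moves the barrier, counted from the separated molecules, by 0.8 kcal/mol, which counts as about the same.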